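`N#C[C:6]1=[C:8](C#N)[C@@:11]2(c3ccoc3)[CH:5]=[CH:3][C@@H:9]1[CH2:2][CH2:10]2`

Three groups sit at the reacting atoms of this bicyclic reactant. C6 and C8 each carry a cyano group and are joined by a double bond. C11, a bridgehead bonded to C8, carries a furan ring, attached through a ring carbon that is not adjacent to the ring oxygen. C9, the other bridgehead, is bonded to C6 and carries one hydrogen. C5 and C3 form a second double bond between the bridgeheads, C5 on C11 and C3 on C9, and each of the two carries one hydrogen and no other group. The third bridge consists of the methylene carbons C2 and C10, with C2 on C9 and C10 on C11, and neither carries a substituent. Each bridgehead therefore bears one atom of every bridge. The reaction as drawn is `N#C[C:6]1=[C:8](C#N)[C@@:11]2(c3ccoc3)[CH:5]=[CH:3][C@@H:9]1[CH2:2][CH2:10]2>>N#C[c:6]1[c:8](C#N)[c:11](-c2ccoc2)[cH:5][cH:3][cH:9]1.[CH2:2]=[CH2:10]`. As drawn, from left to right, this step is a retro-Diels-Alder loss of an alkene from a bicyclooctadiene to an arene.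

Reading the two sides against each other gives the bonds that change. No new sigma bond appears between separate atoms; two bonds break, C11-C10 and C9-C2, and both join a bridgehead to the methylene bridge. Once these two are gone, C2 and C10 remain bonded only to each other and to their hydrogens, and C2-C10 rises to a double bond, which gives ethene as the second product. The remaining atoms, C11, C8, C6, C9, C3 and C5, make up a six-membered ring in the reactant and the same six-membered ring in the product, where it is a benzene ring. Within that ring, C11-C8, C11-C5, C6-C9 and C9-C3 are single bonds in the reactant and arene ring bonds in the product, whereas C8-C6 and C3-C5 are double bonds in the reactant and arene ring bonds in the product. The substituents stay where they were: the arene bears its two cyano groups on the adjacent carbons C6 and C8, and the furan ring on C11, next to C8. C5, C3 and C9 each keep one hydrogen.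

How far a bond has come means the share that it has made of its change in Wiberg bond order between the path's two ends; energies are electronic, at B3LYP-D3(BJ)/def2-SVP, in the gas phase, counted from the minimum at the reactant end of the path. 25.7 kcal/mol is the barrier, -7.6 kcal/mol the reaction energy. At the saddle point C11-C10 measures 2.19 Å (bond order 0.41) and C9-C2 measures 2.01 Å (bond order 0.52). The 43 steps of its class, computed alike, have a median of 50% for how far the two breaking bonds have come at the saddle point, and eight of ten lie between 49% and 50%; here it is 50% on the mean: this step lies at the upper edge of that span, within a point of its end. Cut in two at their median reaction energy, -10.3 kcal/mol, these steps stand so: the more downhill half has its saddle points at a median of 49%, the other half at 50%: within a point of each other: in this class the two halves do not part; this step is of the less downhill half. Three classes computed alike, in the order of their median reaction energies, each with that median and with the median of how far the bonds have come at its saddle points: an addition of a singlet carbene to an alkyne (a cyclopropene forms), 45 steps: -66.8 kcal/mol, 26%; this step's class, 43 steps: -10.3 kcal/mol, 50%; a loss of dihydrogen from a five-membered ring (a 1,4-elimination across the ring), 128 steps: +10.1 kcal/mol, 47%. Eight of ten or more of the steps of this step's class keep within one point of its median; allow for as much on a next step of the class. On the same geometries the more reliable ωB97M-V/def2-TZVP gives this step a barrier of 32.8 kcal/mol and a reaction energy of -2.2 kcal/mol. At ωB97M-V/def2-TZVP the median reaction energy for this step's class would be about -5 kcal/mol in place of -10.3 kcal/mol.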